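`[H]/[N:3]=[CH:9]/C=C.C=[CH:8][CH2:5][NH2:2]`

How high is the barrier of this step, and how much does that number depend on the level of theory?

Let us start with the bonds. C8-C9 and H2-N3 form, C5-C8 and N2-H2 break, and in the same step C5-N2 rises to a double bond while C9-N3 drops to a single bond. Now look at the two molecules that meet. In `[H]/[N:3]=[CH:9]/C=C`, N3 is doubly bonded to C9, and C9 carries a vinyl group. In `C=[CH:8][CH2:5][NH2:2]`, C8 is the inner carbon of a vinyl group and is bonded to C5, and C5 is bonded to N2, which carries H2. So the vinyl group passes from C5 to C9, and H2 passes from N2 to N3. One molecule that leaves is `[CH2:5]=[NH:2]`, with N2 doubly bonded to C5. The other is `C=C[CH:9]([NH2:3])[CH:8]=C`, in which C9 carries two vinyl groups and the amino group of N3. At the saddle point the reacting atoms form a ring of six atoms: N2, H2, N3, C9, C8 and C5.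

The saddle point and the minima on both sides were optimised at B3LYP-D3(BJ)/def2-SVP. Every other level here is a single point on those geometries: the atoms stay where they are, and the energy is evaluated anew. That leaves three questions. What does the dispersion term do to the barrier? What does each other level do to it? How high does the barrier then stand at each level?

One convention comes before the numbers: barriers are counted from the separated molecules; unless something else is named they are given in electronic energy, in the gas phase, at B3LYP-D3(BJ)/def2-SVP. Take the dispersion term to begin with: at B3LYP-D3(BJ)/def2-SVP, in electronic energy, the D3(BJ) dispersion term lowers the barrier, counted from the separated molecules, by 7.6 kcal/mol. The two remaining single points come next. Set against B3LYP-D3(BJ)/def2-SVP, M06-2X/def2-TZVP//B3LYP-D3(BJ)/def2-SVP raises the barrier, counted from the separated molecules, by 9.6 kcal/mol, both in electronic energy in the gas phase. For the remaining level the same comparison reads differently: set against B3LYP-D3(BJ)/def2-SVP, ωB97M-V/def2-TZVP//B3LYP-D3(BJ)/def2-SVP raises the barrier, counted from the separated molecules, by 11.6 kcal/mol, both in electronic energy in the gas phase.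

Now you can ask for the barriers themselves, in the same order of levels. On the geometries optimised at B3LYP-D3(BJ)/def2-SVP, the saddle point's and those of the minima on both sides, the barrier in electronic energy above the separated molecules in the gas phase comes to 55.5 kcal/mol at B3LYP-D3(BJ)/def2-SVP, 63.0 kcal/mol at B3LYP/def2-SVP, 65.0 kcal/mol at M06-2X/def2-TZVP and 67.1 kcal/mol at ωB97M-V/def2-TZVP.

What about the energy between the two sides of the step, from the starting molecules to `C=N` and `C=CC(N)C=C`? On the geometry's own level, the calculation assigns the step a reaction energy in electronic energy between the separate, relaxed molecules of the two sides at B3LYP-D3(BJ)/def2-SVP in the gas phase that comes to 8.6 kcal/mol. Beside it stands a reaction energy in electronic energy between the separate, relaxed molecules of the two sides at B3LYP/def2-SVP//B3LYP-D3(BJ)/def2-SVP in the gas phase that comes to 9.7 kcal/mol. The third entry is a reaction energy in electronic energy between the separate, relaxed molecules of the two sides at M06-2X/def2-TZVP//B3LYP-D3(BJ)/def2-SVP in the gas phase that comes to 7.1 kcal/mol. The fourth is a reaction energy in electronic energy between the separate, relaxed molecules of the two sides at ωB97M-V/def2-TZVP//B3LYP-D3(BJ)/def2-SVP in the gas phase that comes to 6.5 kcal/mol.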